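`C[C:7](=[O:1])/[CH:9]=[CH:5]/C(F)(F)F.CC(C)O[CH:2]=[CH2:6]`

Notes to self on this one, starting from the drawing. In the first molecule, C7 carries a methyl group and the carbonyl oxygen O1. C9 is the alkene carbon next to C7, and C5, at the far end of that alkene, carries the trifluoromethyl group. In the second molecule, C2 carries the isopropoxy group through its oxygen, and C6 is a methylene end.

The step as drawn: `C[C:7](=[O:1])/[CH:9]=[CH:5]/C(F)(F)F.CC(C)O[CH:2]=[CH2:6]>>CC(C)O[C@H:2]1[O:1][C:7](C)=[CH:9][C@H:5](C(F)(F)F)[CH2:6]1`.

The step drawn here, read from left to right, is a hetero-Diels-Alder reaction of a heterodiene with an alkene.

Reading the two sides against each other: C5-C6 forms and O1-C2 forms. C9-C7 rises to a double bond. C5-C9 drops to a single bond, C7-O1 drops to a single bond, and C6-C2 drops to a single bond. The new ring holds six atoms as drawn: O1, C2, C6, C5, C9 and C7. C2 keeps the isopropoxy group, C5 keeps the trifluoromethyl group, and C7 keeps the methyl group.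

The forecaster reasoned that the trifluoromethyl group would lower the acceptor orbital of the heterodiene, and that the isopropoxy group would raise the donor orbital of the alkene. It expected the largest coefficient on C6, so the best orbital match should lie between C5 and C6. The forecaster concluded that C5-C6 would advance first while O1-C2 would lag. It judged that the path would still run in one stage, with a single barrier and no intermediate. The forecaster reasoned that strongly matched partners should give a low barrier for a cycloaddition. The forecaster pictured one bond well formed and the other only begun at the transition state, and it concluded that this transition state would be late.

Before any numbers, a note on conventions: unless something else is named, an energy here is an electronic energy at B3LYP-D3(BJ)/def2-SVP in the gas phase and a barrier is counted from the complex of the two partners. Also, bond orders are Wiberg bond orders in the IAO basis.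

Where on the path does the transition state lie? 37% of the stretch of the path in which the bonds change lies before the transition state.

How high is it? The climb comes out as a 20.6 kcal/mol barrier in electronic energy above the complex of the two partners at ωB97M-V/def2-TZVP//B3LYP-D3(BJ)/def2-SVP in the gas phase. Beside that stands a 15.2 kcal/mol barrier in electronic energy above the complex of the two partners at B3LYP-D3(BJ)/def2-SVP in the gas phase. The blind forecast of 15.0 kcal/mol for the barrier in electronic energy above the complex of the two partners at B3LYP-D3(BJ)/def2-SVP in the gas phase proved 0.2 kcal/mol too low, which counts as a hit.

How far have the forming bonds come at that saddle point? The blind forecast that the transition state would be late does not hold: early or late is judged here by the bond orders: on average the two forming bonds have come 32% of their way at the transition state (early under 40%, late over 60%), which makes it early; the place on the way, in per cent of the stretch, is a second measure.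

Do C5-C6 and O1-C2 change together or one after the other? The blind forecast that C5-C6 would change before O1-C2 along the path holds: along the path O1-C2 lags behind C5-C6. C5-C6 has made half of its change by 38% of the stretch of the path in which the bonds change, and O1-C2 has made half of its change by 68% of that stretch.

Then the shape of the whole path. The blind forecast that the path would run in one stage holds: the path runs in one stage.

Back to C5-C6 and O1-C2, on the far side of the barrier: once 49% of the stretch of the path in which the bonds change lies behind, the electronic energy at B3LYP-D3(BJ)/def2-SVP in the gas phase has come to 12.0 kcal/mol above the complex of the two partners; C5-C6 measures 1.82 Å (bond order 0.71), O1-C2 measures 2.31 Å (0.26). For the same two bonds, further on, once 97% of that stretch lies behind, the energy has come to -17.4 kcal/mol; C5-C6 measures 1.54 Å (bond order 0.97), O1-C2 measures 1.58 Å (0.80). The point at 97% of that stretch is not the path's end: its energy stands 14.4 kcal/mol above the minimum at the product end of the path. The calculation gives a reaction energy of -31.8 kcal/mol in electronic energy between the minima at the two ends of the path at B3LYP-D3(BJ)/def2-SVP in the gas phase. This step's numbers are for its exo transition state.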